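Today we start with the ring of atoms in which the bonds change, and you need the drawing for that: `C/[N:1]=[N+:7](\C)[N-:4]C1CC1.FC(F)[C:9]#[CH:2]>>C[N:1]1[N:7](C)[N:4](C2CC2)[CH:2]=[C:9]1C(F)F`. At the saddle point, N1, N7, N4, C2 and C9 form a ring of five atoms. Now read the two partners. In `C/[N:1]=[N+:7](\C)[N-:4]C1CC1`, N1 carries a methyl group and a double bond to N7; N7 carries a second methyl group and the formal positive charge; N4 carries the formal negative charge and the cyclopropyl group. In `[CH:2]#[C:9]C(F)F`, C9 bears the difluoromethyl group and C2 bears a hydrogen, with a triple bond between them. Which bonds must change? N1-C9 forms and N4-C2 forms, N1-N7 drops to a single bond, and C9-C2 stands as a double bond in the product.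

The step drawn here, read from left to right, is a 1,3-dipolar cycloaddition of an azimine to an alkyne.

You have this saddle point and the minima on both sides as optimised at B3LYP-D3(BJ)/def2-SVP in gas phase. Two questions are open. How high is the barrier, and how far does its number differ from level to level? Energies are given in electronic energy at B3LYP-D3(BJ)/def2-SVP in the gas phase, unless something else is named, and a barrier is counted from the separated molecules. For this step you get a reaction energy of -60.0 kcal/mol in electronic energy between the separate, relaxed molecules of the two sides at B3LYP-D3(BJ)/def2-SVP in the gas phase. And the barrier? The calculation finds a barrier in electronic energy above the separated molecules at B3LYP-D3(BJ)/def2-SVP in the gas phase that comes to 6.7 kcal/mol.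

Now keep those geometries. What does B3LYP/6-31G(d) give? Here you have a barrier in electronic energy above the separated molecules at B3LYP/6-31G(d)//B3LYP-D3(BJ)/def2-SVP in the gas phase that comes to 14.3 kcal/mol. The two sides stand at a reaction energy of -50.8 kcal/mol in electronic energy between the separate, relaxed molecules of the two sides at B3LYP/6-31G(d)//B3LYP-D3(BJ)/def2-SVP in the gas phase. And the shift? In electronic energy in the gas phase, the change from B3LYP-D3(BJ)/def2-SVP to B3LYP/6-31G(d)//B3LYP-D3(BJ)/def2-SVP raises the barrier, counted from the separated molecules, by 7.6 kcal/mol.

Next comes ωB97X-D/def2-SVP. For the saddle point you now read a barrier in electronic energy above the separated molecules at ωB97X-D/def2-SVP//B3LYP-D3(BJ)/def2-SVP in the gas phase that comes to 9.3 kcal/mol. Between the two sides you find a reaction energy of -66.5 kcal/mol in electronic energy between the separate, relaxed molecules of the two sides at ωB97X-D/def2-SVP//B3LYP-D3(BJ)/def2-SVP in the gas phase. What is the shift this time? In electronic energy in the gas phase, the change from B3LYP-D3(BJ)/def2-SVP to ωB97X-D/def2-SVP//B3LYP-D3(BJ)/def2-SVP raises the barrier, counted from the separated molecules, by 2.7 kcal/mol. Outside that comparison, ωB97M-V/def2-TZVP, which benchmarks usually find more accurate, gives this step a barrier of 11.3 kcal/mol and a reaction energy of -58.4 kcal/mol on the same geometries.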